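How high is the barrier when two joined benzene rings must pass through a common plane? The case under discussion is this one: `OC(C)(c1cnn2c(cnc2n1)-c1[cH:8][c:6]([c:7](cc1)[F:3])-[c:10]1[c:9](ccc[c:1]1[C:2]#N)[F:4])C`. A neural network potential named OrbMol v2 provided energies and geometries. The drawing holds two benzene rings joined by the single bond C6-C10, and the turn about that bond carries one ring past the other. The ring containing C6 also carries, on the carbon beyond C8, a fused bicycle of a five-membered and a six-membered ring with four ring nitrogens, and that bicycle bears a tertiary alcohol; both stand away from the moving bond. The step is a biaryl-type turn through the plane. Next to the axis, C8 bears a hydrogen, C7 bears a fluorine, C1 bears a cyano group and C9 bears a fluorine.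

The drawing leaves several matters open. Which atoms meet when the rings share a plane? How far must the rings turn to get there, and does the bond C6-C10 stretch on the way? What contacts arise on each edge? How high does the energy climb, and do the two minima lie level?

The shape at the three points comes first. In the flat form C7 lines up with C1, and C8 with C9. At the start the angle between the two ring planes is about 60°, at the saddle point 1°, at the end about 60°. At the transition state the torsion C7-C6-C10-C9 comes to 180°. C6-C10 reads 1.51 Å at the saddle, against 1.48 Å at the start and 1.48 Å at the end. The angle C6-C10-C1 moves from 122° at the start to 128° at the saddle and to 122° at the end. Where C7 passes C1, the nearest approach is F3···C2 at 2.36 Å. On the edge where C8 faces C9, the closest contact at the saddle point is H8···F4 at 1.88 Å.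

The energies follow. Counting starts at the first minimum, with gas-phase electronic energy, where nothing else is named. The calculation assigns this passage an 18.7 kcal/mol barrier in electronic energy. One starting conformer underlies the barrier. The same passage carries 19.5 kcal/mol as the free energy of activation at 298 K (low modes treated after Grimme). The potential was fitted to ωB97M-V in def2-TZVPD. The end minus the start comes to 0.2 kcal/mol in electronic energy, and the two count as level, and in free energy at 298 K the end lies at 0.2 kcal/mol against the start. Only this passage was computed, not the one that brings C7 past C9.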